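The bonds to be made and broken, named by atom labels, can be read from this reaction: `C[C:3](C)=[O+:4][O-:2].N#Cc1ccc(C[NH2:8])cc1>>C[C:3](C)([O:4][OH:2])[NH:8]Cc1ccc(C#N)cc1`. As drawn, from left to right, this step is an addition of an N-H bond across a carbonyl oxide.

The left side holds two molecules. The carbonyl oxide `C[C:3](C)=[O+:4][O-:2]` has C3 double-bonded to O4, and O4 is joined to the terminal oxygen O2; as drawn, O4 carries the positive charge and O2 the negative one. Two methyl groups sit on C3. The other molecule, `N#Cc1ccc(C[NH2:8])cc1`, is a primary amine: N8 carries two hydrogens, one of them H8, and a methylene group attached to a benzene ring, with a cyano group para to that methylene. The right side holds one molecule, `C[C:3](C)([NH:8]Cc1ccc(C#N)cc1)[O:4][OH:2]`. Two bonds form and one breaks. C3-N8 is a new bond, and it joins the two molecules into one. N8-H8 breaks, and O2-H8 is a new bond, which places H8 on the terminal oxygen. C3-O4 drops to a single bond. The product carbon C3 has four single bonds, to the two methyl groups, to N8 and to O4. The oxygen pair with H8 forms a hydroperoxide group on C3, and N8 is the nitrogen of a secondary amine, with one hydrogen left on it. The product side carries no formal charge on either oxygen.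

Energies, geometries and harmonic frequencies alike come from B3LYP-D3(BJ)/def2-SVP, gas phase; the class is one in which two molecules become one; each reaction energy is the difference between the separate, relaxed molecules of the two sides: what the product side has, less what the reactant side has; each species counts as an ideal gas at 1 atm, 298.15 K; what is called the entropy term is minus the temperature times the change of entropy: plus where entropy is lost, minus where it is gained. The electronic reaction energy of this step, -43.7 kcal/mol, becomes -27.7 kcal/mol in free energy: the correction amounts to +16.0 kcal/mol. +13.2 kcal/mol is the entropy term by itself: two freely moving molecules have become one, which trades translation and rotation for vibration; beside the entropy term stands +2.8 kcal/mol of zero-point energy and thermal enthalpy. Across all classes, over 30,148 computed steps in which two molecules become one (none larger than 28 non-hydrogen atoms), the median correction is +18.1 kcal/mol, four in five from +16.0 kcal/mol to +19.8 kcal/mol; where no class is known, the rule by the count of molecules serves: add 18.1 kcal/mol to the electronic reaction energy and keep a margin of 2.1 kcal/mol. The margin is too narrow for some kinds of joining, though, whose correction is only about 15 kcal/mol. Counting this class alone, 41 steps give a median correction of +15.8 kcal/mol, four in five between +13.9 kcal/mol and +17.2 kcal/mol; the step told here stands inside that range. The class's own rule puts the reaction energy in free energy of a further step of the class at its electronic reaction energy plus 15.8 kcal/mol, margin 1.9 kcal/mol, and at least four in five of the counted corrections lie that near the median; such a margin covers the correction alone and says nothing of how accurate either reaction energy is. On this step, by the count of molecules alone, -43.7 kcal/mol plus 18.1 kcal/mol gives -25.6 kcal/mol, which lies 2.1 kcal/mol from the computed -27.7 kcal/mol: inside the count's margin of 2.1 kcal/mol. The class's rule yields -43.7 kcal/mol plus 15.8 kcal/mol, that is -27.9 kcal/mol, and leaves 0.2 kcal/mol to the computed -27.7 kcal/mol: inside the class's margin of 1.9 kcal/mol; the nearer estimate is the class's.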